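`COC[N+:1]([BH-:7](C)C)=[C:2](C)C>>COC[N:1]([B:7](C)C)[CH:2](C)C`

`C[BH-:7](C)[N+:1](C(F)F)=[C:2](C)C>>C[B:7](C)[N:1](C(F)F)[CH:2](C)C`

Taken from left to right as drawn, the one reaction is a hydride shift from boron to carbon in the Lewis adduct of a borane and an imine and so is the other.

One group on N1 is all that differs: the methoxymethyl member carries a methoxymethyl group there, the difluoromethyl member a difluoromethyl group. On the left-hand side of each reaction stands a single molecule, the adduct, with a positive formal charge on N1 and a negative one on B7. B7 holds H7 and two methyl groups, and N1 is doubly bonded to C2, which carries two methyl groups of its own. On the right-hand side stands a single neutral molecule: B7 has three bonds, N1 has three single bonds, and C2 holds the former H7 beside its two methyl groups. Both reactions make the same changes. The H7-C2 bond forms, a bond the left-hand side lacks. The B7-H7 bond breaks. C2-N1 drops to a single bond. The formal charges on N1 and B7 are gone. The changed group is attached through its carbon to N1 on both sides, directly on an atom whose bond changes. That carbon stands one atom away from C2 and from B7, and it bears the oxygen of the methoxymethyl group or the two fluorines of the difluoromethyl group.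

What is compared throughout is the electronic reaction energy at B3LYP-D3(BJ)/def2-SVP; a difference of 1.0 kcal/mol or less is too close to call; above that, the lower reaction energy is the more negative or less positive one; one definition serves both members: right-hand side less left-hand side, taken between the reactant and the product, each at its lowest located minimum; the structures of reactants and products were optimised once, in the gas phase, and both media use them.

In the gas phase, -31.7 kcal/mol is computed as the reaction energy of the methoxymethyl member, -36.3 kcal/mol as that of the difluoromethyl member; the difference comes to 4.6 kcal/mol, and the lower value belongs to the difluoromethyl member.

For the reaction energy in a conductor-like polarizable continuum model of toluene the calculation returns -29.1 kcal/mol for the methoxymethyl member and -34.2 kcal/mol for the difluoromethyl member; the difference comes to 5.1 kcal/mol, and the lower value belongs to the difluoromethyl member.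

The difference, the difluoromethyl member's reaction energy less the methoxymethyl member's, is what a formal exchange would cost or give: the difluoromethyl member's reaction forwards together with the methoxymethyl member's backwards.

The methoxymethyl member's reaction energy shifts by +2.6 kcal/mol between the gas phase and the conductor-like model of toluene; the difluoromethyl member's shifts by +2.1 kcal/mol; the difference reads -4.6 kcal/mol in the gas phase and -5.1 kcal/mol in the conductor-like model of toluene and so changes by 0.5 kcal/mol.

For 115 pairs from 80 reactions of the class, a reaction energy shifts by 3.0 kcal/mol in the median, a difference by 0.4 kcal/mol (sizes only); eight in ten differences change by 0.6 kcal/mol at most; of 79 pairs with a lower member in the gas phase, that member is still the lower in the conductor-like model of toluene in 72, the other one in none, and the call is too close in 7; this pair is part of that count.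

On a further pair from this class, take the difference in the conductor-like model of toluene to be its value in the gas phase: within 0.6 kcal/mol of that value eight times out of ten; in 72 of the 79 ranked pairs the lower member stays the same; one reaction energy alone shifts by 3.0 kcal/mol in the median, at least double the 0.4 kcal/mol of a difference; agreement between the two settings is counted; the accuracy of the continuum model is a separate matter.

In this pair the difference changes by 0.5 kcal/mol, within the rule's 0.6 kcal/mol; the difluoromethyl member stays the lower member, in the gas phase and in the conductor-like model of toluene.

How often such an estimate holds was counted on some computed cases of the class; for further cases it may hold less often.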